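The partners are `C[C:1](C)=[N+:7]=[N-:6]` and `CC[C:9]#[C:2]C`. In the nitrogen-bearing molecule, C1 carries two methyl groups and is joined to N7, and N7 is joined to N6 at the end of the chain. N7 has a formal positive charge and N6 a formal negative one. In the alkyne, C2 and C9 share the triple bond, C2 carries a methyl group and C9 carries an ethyl group.

Which atoms can meet? C1 and N6 are the two ends of the chain, and C2 and C9 are the two ends of the triple bond. A ring of five atoms can close in two ways. On path 1, drawn as `C[C:1](C)=[N+:7]=[N-:6].CC[C:9]#[C:2]C>>CC[C:9]1=[C:2](C)[C:1](C)(C)[N:7]=[N:6]1`, C1-C2 forms and N6-C9 forms, giving `CCC1=C(C)C(C)(C)N=N1`. On path 2, drawn as `C[C:1](C)=[N+:7]=[N-:6].CC[C:9]#[C:2]C>>CC[C:9]1=[C:2](C)[N:6]=[N:7][C:1]1(C)C`, C1-C9 forms and N6-C2 forms, giving `CC[C:9]1=[C:2](C)[N:6]=[N:7][C:1]1(C)C`. In both rings C1-N7 drops to a single bond, and C2 and C9 are left with a double bond between them.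

Where do the groups end up? In the ring of path 1, C1 is bonded to C2 with its methyl group, and N6 is bonded to C9 with its ethyl group. In the ring of path 2, C1 is bonded to C9 with its ethyl group, and N6 is bonded to C2 with its methyl group.

Which of the two should have the lower barrier? From the structures one would expect the paths to differ mainly in how the groups share the space around the forming bonds. The forecaster expected that the two methyl groups on C1 would sit uncomfortably beside the ethyl group on C9 in path 2. The forecaster reasoned that an ethyl group would donate slightly more than a methyl group. It reasoned that C2 would then be the more electrophilic alkyne carbon and that it would attract the nucleophilic C1, but this is probably mistaken, as a stronger donor on C9 would tend to make C2 the more electron-rich alkyne carbon. The forecaster expected that path 1 would have the lower barrier.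

On to the energies: unless the sentence names something else, read every energy as electronic energy at ωB97M-V/def2-TZVP on geometries from B3LYP-D3(BJ)/def2-SVP in the gas phase and every barrier as measured from the separated molecules. The blind forecast that path 1 would have the lower barrier does not hold: the barrier in electronic energy above the separated molecules at ωB97M-V/def2-TZVP//B3LYP-D3(BJ)/def2-SVP in the gas phase on path 2, 15.4 kcal/mol, and that on path 1, 15.6 kcal/mol, are about the same.

Put as a gap, the barrier in electronic energy above the separated molecules at ωB97M-V/def2-TZVP//B3LYP-D3(BJ)/def2-SVP in the gas phase of path 1 and that of path 2 lie 0.2 kcal/mol apart, which counts as about the same. Path 2 and path 1 lie too close to name a winner.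

What do the two saddle points look like? In each, the reacting atoms form a ring of five: C1, N7, N6 and the two alkyne carbons. One saddle point has C1-C2 at 2.33 Å and N6-C9 at 2.29 Å at the transition state of path 1. The other has C1-C9 at 2.32 Å and N6-C2 at 2.30 Å at the transition state of path 2.

How far along the way do they stand? By bond order is meant the Wiberg bond order in the IAO basis, at B3LYP-D3(BJ)/def2-SVP. The transition state is early in both paths. Side by side, the two paths are about the same in the mean share of their change in bond order that the two forming bonds have made and the synchronicity, all at the transition state.

What about the two rings once closed? The reaction energy in electronic energy between the separate, relaxed molecules of the two sides at ωB97M-V/def2-TZVP//B3LYP-D3(BJ)/def2-SVP in the gas phase on path 2, -59.0 kcal/mol, and that on path 1, -60.0 kcal/mol, are about the same.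

How much does the pair of barriers hang on the method? The barrier in electronic energy above the separated molecules at B3LYP-D3(BJ)/def2-SVP in the gas phase on path 2, 12.6 kcal/mol, and that on path 1, 12.8 kcal/mol, are about the same.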